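Let us begin with what the forecaster could see, and what it could not. Put yourself in its seat: it had the structures, the bonds that change, the level and the medium, and it had no number from the calculation. Here is the step it was given: `CN(C)C(=O)[C:6]1=[C:10](C)[C:7](=[O:1])[C:5](=[O:9])[O:3]1>>CN(C)C(=O)[C:6]([C:10](C)=[C:7]=[O:1])=[O:3].[C-:5]#[O+:9]`. As drawn, from left to right, this step is a loss of carbon monoxide from a furan-2,3-dione to an alpha-oxoketene.

What can you read off the drawing? The ring has five atoms: O3, C5, C7, C10 and C6. Look at C5: it is joined to O3, to C7 and to O9, and O9 is its carbonyl oxygen. C7 carries O1, so the ring holds two neighbouring carbonyl groups. C6 and C10 share the double bond of the ring, with the dimethylamide group on C6 and a methyl group on C10.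

Which bonds have to go? O3-C5 breaks and C5-C7 breaks, and those are the two ring bonds of C5. That carbon leaves with O9 as carbon monoxide, and C5-O9 rises to a triple bond. On the remaining fragment, O3-C6 rises to a double bond, C7-C10 rises to a double bond, and C10-C6 drops to a single bond. What does O3 become? A carbonyl oxygen on C6. And C7, still carrying O1, becomes the central carbon of the ketene.

What would a forecaster make of all this? The forecaster expected a barrier that would demand heating. It thought the dimethylamide group and the methyl group would lower that barrier slightly. And the two bonds to C5? The forecaster judged C5-C7 to be the weaker partner. It reasoned that ketene character developing at C7 would stretch that bond strongly. The push from the ring oxygen toward C6 should help with that stretching. O3-C5 should keep part of its ester-type stabilization and should lengthen only moderately. What about the look of the transition state? The forecaster reasoned that plenty of stretching had to come before the ketene paid off. It assumed that the carbon-oxygen bond would stay largely intact. The forecaster concluded that the transition state would be central.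

Now you can open the calculation. How high is the climb? What follows is electronic energy with zero-point energy at ωB97M-V/def2-TZVP on geometries from B3LYP-D3(BJ)/def2-SVP in the gas phase, with each barrier counted from the minimum at the reactant end of the path, wherever nothing else is named. The climb comes out as a barrier of 26.8 kcal/mol at ωB97M-V/def2-TZVP//B3LYP-D3(BJ)/def2-SVP in the gas phase, in electronic energy with zero-point energy, above the minimum at the reactant end of the path. The blind forecast of 32.0 kcal/mol for the barrier in electronic energy with zero-point energy above the minimum at the reactant end of the path at ωB97M-V/def2-TZVP//B3LYP-D3(BJ)/def2-SVP in the gas phase was 5.2 kcal/mol too high. For the step as a whole you have a 9.5 kcal/mol reaction energy at ωB97M-V/def2-TZVP//B3LYP-D3(BJ)/def2-SVP in the gas phase, in electronic energy with zero-point energy, between the minima at the two ends of the path.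

Turn next to the lengths of the two bonds. Begin with the carbon-oxygen bond: the calculation has an O3-C5 distance of 1.39 Å at the reactant end of the path, then an O3-C5 distance of 2.09 Å at the transition state. The forecast of 1.70 Å for O3-C5 was 0.39 Å too short. The carbon-carbon bond goes from a C5-C7 distance of 1.56 Å at the reactant end of the path to a C5-C7 distance of 2.07 Å at the transition state. The forecast of 2.05 Å for C5-C7 was 0.02 Å too short, which counts as a hit.

What is happening around the ring meanwhile? The charges are IAO charges and the bond orders are of Wiberg's kind, in the IAO basis, at B3LYP-D3(BJ)/def2-SVP. Around the ring you read O3-C6 with a bond order of 1.57 at the transition state, C7-C10 with a bond order of 1.41 and C10-C6 with a bond order of 1.22. The departing carbon monoxide shows C5-O9 with a bond order of 2.40, and the ketene end shows C7-O1 with a bond order of 1.94. Charge moves as well, with 0.47 e on C5 at the reactant end of the path and then 0.27 e on C5 at the transition state. On the neighbouring ketone carbon come 0.29 e on C7 at the reactant end of the path and then 0.42 e on C7 at the transition state. The ring oxygen carries -0.32 e on O3 at the reactant end of the path, then -0.41 e on O3 at the transition state.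

What kind of path carries all this? The path runs in one stage, with a synchronicity of 0.86 at the transition state.

And how far have the two breaking bonds come? The optimised structure has O3-C5 with a bond order of 0.23 at the transition state and C5-C7 with a bond order of 0.36. At the transition state, O3-C5 is further along than C5-C7. Counted as progress, O3-C5 has covered 77% of the way to its product bond order at the transition state, and C5-C7 has covered 59% of the way to its product bond order. The forecaster's guess that C5-C7 would be the more broken of the two does not hold. The two breaking bonds have made 68% of their change in bond order on average. The blind forecast that the transition state would be central does not hold: the saddle point is late.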